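Which bonds change in the step `NC(=O)/[CH:5]=[CH:4]/[CH2:3][O:8][C:1]#[N:6]>>NC(=O)[C@@H:5]([N:6]=[C:1]=[O:8])[CH:4]=[CH2:3]`, and how high is its barrier?

C3 is a methylene carbon: it carries the oxygen of the cyanate group and stands next to the alkene carbon C4. The other alkene carbon, C5, carries one hydrogen and the primary amide group. Within the cyanate group, O8 is singly bonded to C1, and C1 is triply bonded to the terminal nitrogen N6. Counted along the chain from N6 through C1, O8, C3 and C4 to C5, the reacting part of the molecule has six atoms, and its two ends, N6 and C5, are unbonded in the reactant.

In the product those two ends are bonded. N6 stands on C5, right beside the amide group, and O8 is bonded to C1 alone. The three atoms N6, C1 and O8 now form an isocyanate group. C3 has become the terminal methylene of a vinyl group, and that vinyl group stands on C5 through C4.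

The drawn structures give the list of changes. N6-C5 forms and O8-C3 breaks. C1-O8 rises to a double bond, while N6-C1 drops to a double bond. C3-C4 rises to a double bond, while C4-C5 drops to a single bond. The amide group stands on C5 on both sides of the arrow, and none of its bonds is on this list. C5 is a stereocentre in the product as drawn, with hydrogen, N6, C4 and the amide carbon as its four neighbours. At the transition state, the reacting atoms form a ring of six atoms: C1, N6, C5, C4, C3 and O8.

Energies are electronic, at B3LYP-D3(BJ)/def2-SVP; the barrier is counted from the minimum at the reactant end of the path; each number in a solvent rests on single points at the gas-phase geometries and is set against the gas phase; 0.5 kcal/mol or less counts as about the same. For this step the calculation gives a barrier of 11.8 kcal/mol in the gas phase. Acetonitrile raises the barrier by 3.4 kcal/mol in the conductor-like model and raises it by 2.8 kcal/mol in SMD. Toluene raises the barrier by 1.8 kcal/mol in the conductor-like model and raises it by 0.9 kcal/mol in SMD. Acetonitrile leaves the barrier 1.6 kcal/mol above where toluene leaves it, both in the conductor-like model. By charge is meant the IAO charge. The labelled atoms are C1, N6 and O8 of the cyanate group and the carbons C3, C4 and C5, and at them N6-C5 forms, O8-C3 breaks, C1-O8 and C3-C4 rise to double bonds, N6-C1 drops to a double bond and C4-C5 drops to a single bond. The labelled atoms bear 0.25 e more charge, whatever its sign, at the transition state than at the reactant end of the path. Take the 2,962 steps computed alike whose labelled atoms bear over 0.10 e more charge, signs aside, at the transition state: in every 100 of them acetonitrile in the conductor-like model lowers the barrier in 71, leaves it about the same in 20 and raises it in 9; this step is among the 9 with the higher barrier; in SMD acetonitrile raises this step's barrier.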